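`COc1ccc([S@@:8](=[O:3])[C@@H:1](C)[CH3:6])cc1`

The bonds H6-O3, H6-C6 and C1-S8 are the ones to be made and broken in `COc1ccc([S@@:8](=[O:3])[C@@H:1](C)[CH3:6])cc1>>COc1ccc([S:8][OH:3])cc1.C[CH:1]=[CH2:6]`. The step drawn here, read from left to right, is a sulfoxide syn elimination. The reactant is a single neutral molecule with three groups on S8: O3, drawn as a double bond to sulfur; a benzene ring; and C1, the central carbon of an isopropyl group. The ring carries a methoxy group para to S8. C1 bears one hydrogen, an unlabelled methyl group and the methyl carbon C6. C6 bears three hydrogens, and H6 is the one of these that takes part. As drawn, O3 bears no hydrogen and no atom carries a formal charge. S8 has a stereo mark in the reactant and none in the sulfur-containing product. One bond forms and two break. H6-C6 breaks, H6 passes to O3, and H6-O3 forms. C1-S8 breaks, which parts the isopropyl carbons from sulfur. C6-C1 rises to a double bond, and S8-O3 drops to a single bond. The ring, the methoxy group and the methyl group on C1 take part in none of these changes. One molecule thus becomes two: a sulfenic acid, in which S8 now bears the ring and O3 and in which O3 bears the former H6, and propene, in which C1 and C6 share the new double bond and C1 keeps its methyl group. On geometries from B3LYP-D3(BJ)/def2-SVP throughout: electronic energies in the gas phase, with barriers from the reactant at its lowest located minimum. The barrier of this step: 22.9 kcal/mol at B3LYP-D3(BJ)/def2-SVP; 29.5 kcal/mol at B3LYP-D3(BJ)/def2-TZVP; the move, +6.6 kcal/mol. For that change the class's median is +6.5 kcal/mol over 60 steps computed alike; eight of ten lie between +5.7 kcal/mol and +7.4 kcal/mol; this step lies inside that span. Add the class's median to a barrier at B3LYP-D3(BJ)/def2-SVP: in eight of ten or more of these steps the sum lay within 0.9 kcal/mol of the barrier at B3LYP-D3(BJ)/def2-TZVP; on a next step of the class allow for as much. This step's own sum, 29.4 kcal/mol, misses its barrier at B3LYP-D3(BJ)/def2-TZVP by 0.1 kcal/mol: within the allowance; without the median added the miss is 6.6 kcal/mol; this step is one of the 60 steps counted.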